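What can be read off the drawings before any number is asked for? The hydroxy member is `[H]/[N:1]=[C:8]1/[CH:5]=[C:2](O)O[C:7]1=C`, the methyl member `[H]/[N:1]=[C:8]1/[CH:5]=[C:2](C)O[C:7]1=C`. Both are rings of five atoms, with an exocyclic methylene group on C7 and an exocyclic imine at C8. In the products, `C=[C:7]1O[C:2]1(O)[CH:5]=[C:8]=[NH:1]` and `C=[C:7]1O[C:2]1(C)[CH:5]=[C:8]=[NH:1]`, a ring of three atoms holds C2, C7 and the oxygen. Between the two drawings C7-C8 breaks and C2-C7 forms. The group that varies sits on C2 itself, an atom that receives a new bond.

What would one make of that from the structures alone? The forecaster reasoned that a hydroxy group on C2 would put two oxygens in conjugation with the double bond between C2 and C5. It reasoned that this should stabilise the reactant and should leave C2 reluctant to take a bond from C7. The forecaster thought that the conjugation would be partly lost at the transition state, so that the hydroxy group would help the reactant beyond what it would do for the transition state. The forecaster assumed that a methyl group would offer only weak donation, and it expected the methyl member to have the barrier below the other by some margin.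

To test this one has to know how the energies are counted: what follows is electronic energy at B3LYP-D3/TZVP in the gas phase wherever nothing else is named, with each barrier counted from the reactant as the data set optimised it on its own. The energies are the RGD1 data set's own, at B3LYP-D3/TZVP; the set assigned each saddle point to its reaction with a trained classifier and reports no path followed from any of them at a DFT level; bond orders and charges are ours, at B3LYP-D3(BJ)/def2-SVP on the data set's geometries. On which barrier lies below the other: the blind forecast that the methyl member would have the lower barrier does not hold: the barrier in electronic energy at B3LYP-D3/TZVP in the gas phase (above the reactant as the data set optimised it on its own) for the hydroxy member, 84.6 kcal/mol, is lower than that for the methyl member, 90.8 kcal/mol. On the size of the gap: the blind forecast of 3.0 kcal/mol for the gap by which the methyl member would lie below the other, both barriers taken in electronic energy at B3LYP-D3/TZVP in the gas phase (above the reactant as the data set optimised it on its own), came out 9.2 kcal/mol too large. The calculation gives the difference directly: the barrier in electronic energy at B3LYP-D3/TZVP in the gas phase (above the reactant as the data set optimised it on its own) of the hydroxy member lies 6.2 kcal/mol below that of the methyl member.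

What do the two saddle points show? For that a scale is needed: bond orders are Wiberg bond orders in the IAO basis, at B3LYP-D3(BJ)/def2-SVP on the data set's geometries. The varied group stands on C2. The bond to ask about next is the one that forms there: the share of its change in bond order that C7-C2 has made at the transition state of the methyl member, 58%, is larger than the share of its change in bond order that C2-C7 has made at the transition state of the hydroxy member, 52%. Then the bond that breaks at the other side of C7: the share of its change in bond order that C7-C8 has made at the transition state of the methyl member, 63%, is smaller than that at the transition state of the hydroxy member, 69%. Within the methyl member, at the transition state of the methyl member, C7-C8 and C7-C2 are about equally far along. How evenly do the two bonds change in each? The calculation finds that the synchronicity at the transition state of the methyl member, 0.96, is larger than that at the transition state of the hydroxy member, 0.86. And the average over both bonds? Here the mean share of their change in bond order that the two forming and breaking bonds have made at the transition state of the methyl member, 60%, and that at the transition state of the hydroxy member, 60%, are about the same, and the transition state is late in both members. What remains to be known is the energy of the product side, where the calculation finds that the reaction energy in electronic energy at B3LYP-D3/TZVP in the gas phase (between the molecules of the two sides, each as the data set optimised it on its own) for the methyl member, 43.8 kcal/mol, is higher than that for the hydroxy member, 42.5 kcal/mol.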